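Two bonds are at stake in `CCCC(CCC)[S@@H+:5][SiH2-:7]>>CCCC(CCC)[S:5][SiH3:7]`: Si7-H5 forms and S5-H5 breaks. As drawn, from left to right, this step is a shift of a hydrogen from sulfur to silicon in the Lewis adduct of a silylene with a single thiol molecule, the second half of the insertion into the S-H bond, computed in the gas phase. Let us read the left side of the board with care. S5 holds three partners: H5, Si7 and a carbon that bears two propyl groups. S5 carries a formal positive charge and Si7 a formal negative charge, and besides its bond to S5 the silicon holds two hydrogens of its own. On the right both formal charges are gone, S5 has two partners and Si7 holds three hydrogens. So H5 has to cross from S5 to its neighbour Si7. That leaves us with some open questions. How long are the two bonds while H5 is in transit? How far has each one come? What becomes of the formal charges? And how high is the crossing?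

We begin with the ends of the path, where the optimised structures have an S5-H5 distance of 1.35 Å at the reactant end of the path and an Si7-H5 distance of 1.49 Å at the product end of the path. The saddle point between them carries a single imaginary frequency of 890i cm-1, and its geometry has 1.65 Å for Si7-H5 and 1.62 Å for S5-H5 at the transition state. Which of the two bonds stretches in that mode? Si7-H5 makes up 33% of the stretching of the two forming and breaking bonds in the imaginary mode, and S5-H5 makes up 67% of the stretching of the two forming and breaking bonds in the imaginary mode.

We now bring in two further measures: the charges are IAO charges and the bond orders are of Wiberg's kind, in the IAO basis, at B3LYP-D3(BJ)/def2-SVP. How far has each bond come? Si7-H5 has covered 58% of the way to its product bond order at the transition state, and S5-H5 has covered 57% of the way to its product bond order. At the transition state, Si7-H5 and S5-H5 are about equally far along, with a synchronicity of 0.99 at the transition state. Where does this point lie between reactant and product? The transition state is central, and along the path the bonds change in one stage.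

Now for the charges we drew, taking each atom at both points. In the calculation, silicon has -0.07 e on Si7 at the reactant end of the path and 0.17 e on Si7 at the transition state. Sulfur has 0.18 e on S5 at the reactant end of the path and -0.06 e on S5 at the transition state. And what does the travelling hydrogen carry? We find 0.10 e on H5 at the reactant end of the path and 0.06 e on H5 at the transition state.

That brings us to the energies, and we need one convention: here the level is ωB97M-V/def2-TZVP//B3LYP-D3(BJ)/def2-SVP in the gas phase, energies are told in electronic energy and a barrier is measured from the reactant at its lowest located minimum, save where something else is named. For the crossing of H5, the calculation gives a barrier of 19.2 kcal/mol in electronic energy above the reactant at its lowest located minimum at ωB97M-V/def2-TZVP//B3LYP-D3(BJ)/def2-SVP in the gas phase. And where does the step end? Our step closes with a reaction energy that comes to -44.5 kcal/mol in electronic energy between the reactant and the product, each at its lowest located minimum at ωB97M-V/def2-TZVP//B3LYP-D3(BJ)/def2-SVP in the gas phase.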